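Student: How do I think through this step: `c1cc(cc(c1OC)OCCCC)-c1nn[c:9](n1C)[O-:2].[CH2:4](C=C)[Br:8]>>n1(c(nn[c:9]1[O:2][CH2:4]C=C)-c1ccc(OC)c(OCCCC)c1)C.[Br-:8]`?

Tutor: Begin with the groups you can read off the drawing. The substrate contains a five-membered ring with three nitrogens. O2 bears the formal negative charge and sits on C9, whose neighbours in the ring are two nitrogens, one of them carrying a methyl group. The other ring carbon carries a benzene ring with a methoxy group and a butoxy group. In the allyl bromide, C4 is a methylene carbon bonded to Br8 and to a carbon of the carbon-carbon double bond.

Now compare the two sides. O2-C4 forms and C4-Br8 breaks, and bromide appears as an ion. The step is an SN2 attack on an alkyl halide by an aryloxide.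

So what does the saddle point look like? How long are these two bonds there? For the reactant bromide, the calculation gives C4-Br8 measuring 1.98 Å at the start of the path. The optimised saddle point has lengths of 2.09 Å for O2-C4 and 2.49 Å for C4-Br8 in the transition state.

For the next questions, GFN2-xTB provided the Wiberg bond orders and the charges. How far has each bond changed? The computed structure has an O2-C4 bond order of 0.26 at the saddle and a C4-Br8 bond order of 0.46. And what about C9-O2, the bond that joins O2 to the ring? Here the calculation returns a C9-O2 bond order of 1.34.

Which partner gives electrons? In the computed structure, the substrate has given up charge at the saddle point, and the allyl bromide has taken up charge at the saddle point.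

That leaves the height of the barrier. OrbMol v2 (a neural network potential) yielded both geometries and energies. For the energy, energies are gas-phase free energy (low modes treated after Grimme, 298 K, 1 atm), measured from the two partners' complex, unless noted. This step has a barrier of 13.3 kcal/mol. One initial conformer stands behind the barrier. The potential approximates ωB97M-V in def2-TZVPD.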